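Reactant as drawn: `C[CH:6](O)[C:5](C)(N)[NH:7][CH:4](C)C`. Two nitrogens sit on C5, the amino group and N7, beside a methyl group and C6; next door, C6 carries a hydroxyl group, a methyl group and one hydrogen of its own; C4, the other carbon on N7, carries two methyl groups and H4. The whole step as drawn: `C[CH:6](O)[C:5](C)(N)[NH:7][CH:4](C)C>>C[C:4](C)=[NH+:7][C-:5](C)N.C[CH2:6]O`. The bonds that change in this step: a carbon-hydrogen bond forms, a carbon-carbon bond breaks, a carbon-hydrogen bond breaks and a carbon-nitrogen single bond becomes a double bond; the members of its class, steps that start from one molecule, drawn from two public data sets and recomputed here, share this pattern. The sorting looks at the changing bonds and at which of them share an atom, at nothing beyond in the molecule; the members hold up to 10 non-hydrogen atoms.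

Now the atoms, for my own use. The reactant is one neutral open chain with no ring, a secondary amine whose nitrogen N7 bears one hydrogen. C5 has four non-hydrogen neighbours and no hydrogen. H4 is the single hydrogen on C4. C4 and C6 share no bond: the path between them in the drawing runs through N7 and C5. C5-C6 breaks, and that cuts the chain into two molecules. C4-H4 breaks and C6-H4 forms in the same step, so H4 belongs to C4 in the reactant and to C6 in the product. C6 ends up in ethanol, `CCO`, where H4 stands in the place that C5 held. The other product, `C[C:4](C)=[NH+:7][C-:5](C)N`, is new in its charges and in one double bond: N7 carries a formal positive charge and a double bond to C4, which now bears no hydrogen; C5 carries a formal negative charge, and its three neighbours are the methyl group, the amino group and N7. The two formal charges cancel, so this molecule as drawn has no net charge.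

Measured from the minimum at the reactant end of the path, the two barriers share one level, B3LYP-D3(BJ)/def2-SVP, which also gave geometries and harmonic frequencies; the gas counts as ideal, 1 atm, 298.15 K; in this class one molecule passes through the saddle point. Three terms lead from the electronic barrier to the free energy of activation: zero-point energy, thermal enthalpy, and minus the temperature times the entropy, each as a change. -6.7 kcal/mol: that is the correction of this step, whose barrier is 70.1 kcal/mol in electronic energy and 63.4 kcal/mol in free energy. The entropy term alone comes to -1.4 kcal/mol: a single molecule keeps its translation and nearly all its rotation on the way to the saddle point. Among 69 steps of this class the correction runs from -7.3 kcal/mol to -4.1 kcal/mol in four cases of five, with -6.3 kcal/mol as its median; the step told here lies inside that range. An estimate for a further step of the class: its electronic barrier with 6.3 kcal/mol taken off, give or take 2.2 kcal/mol; at least four counted steps in five bear that out. Here: 70.1 kcal/mol less 6.3 kcal/mol leaves 63.8 kcal/mol, against 63.4 kcal/mol computed: 0.4 kcal/mol apart, inside the margin. B3LYP-D3(BJ)/def2-SVP puts this step's electronic barrier too low: on the same geometries ωB97M-V/def2-TZVP gives 80.7 kcal/mol.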